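Let us put the step on the board: `C[Si](C)(C)O[C@H]1C[C@@H:5]2[N:3]=[N:8][C@@:1]1(C)[N:9]=[N:4]2>>C[Si](C)(C)O[C@H]1C[CH:5]=[N:3][N:8]=[C:1]1C.[N:4]#[N:9]`. Two bonds break, C1-N9 and N4-C5. N9 and N4 depart as dinitrogen, the small molecule on the right. C1-N8 rises to a double bond, C5-N3 rises to a double bond, N4-N9 rises to a triple bond, and N3-N8 drops to a single bond. No bond forms between atoms that were apart. On the left, three two-atom bridges join the bridgehead carbons C1 and C5: one runs through N8 and N3, one through N9 and N4, and one through a methylene carbon and the carbon bearing the trimethylsilyloxy group. C1 also carries a methyl group. On the right stands a single six-membered ring, with the silyloxy carbon still attached to C1 and the methylene carbon still attached to C5.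

How high is the saddle point between these two ends? How far does that figure move when we keep the geometries and change the level? What does a continuum solvent do to it? And where does the path end?

The step drawn here, read from left to right, is a retro-Diels-Alder loss of dinitrogen from the bicyclic adduct of an azine and an alkene.

Before any figure goes on the board, we fix our convention: energies are given in electronic energy at ωB97M-V/def2-TZVP//B3LYP-D3(BJ)/def2-SVP in the gas phase, unless something else is named, and a barrier is counted from the reactant at its lowest located minimum. The step faces a barrier in electronic energy above the reactant at its lowest located minimum at ωB97M-V/def2-TZVP//B3LYP-D3(BJ)/def2-SVP in the gas phase that comes to 11.8 kcal/mol.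

Now we hold every structure as it stands and vary the level. With the saddle point and the minima on both sides kept as optimised at B3LYP-D3(BJ)/def2-SVP, the barrier in electronic energy above the reactant at its lowest located minimum in the gas phase comes to 8.9 kcal/mol at B3LYP-D3(BJ)/def2-SVP, 10.6 kcal/mol at M06-2X/6-311+G(d,p), 11.3 kcal/mol at M06-2X/6-31G(d), 10.4 kcal/mol at M06-2X/def2-TZVP and 11.8 kcal/mol at ωB97M-V/def2-TZVP. We then measure three of these against the level of the geometries, one comparison at a time. Taking the first, in electronic energy in the gas phase, the change from B3LYP-D3(BJ)/def2-SVP to M06-2X/6-311+G(d,p)//B3LYP-D3(BJ)/def2-SVP raises the barrier, counted from the reactant at its lowest located minimum, by 1.7 kcal/mol. Next on the board, in electronic energy in the gas phase, the change from B3LYP-D3(BJ)/def2-SVP to M06-2X/6-31G(d)//B3LYP-D3(BJ)/def2-SVP raises the barrier, counted from the reactant at its lowest located minimum, by 2.4 kcal/mol. The third comparison completes the set: in electronic energy in the gas phase, the change from B3LYP-D3(BJ)/def2-SVP to M06-2X/def2-TZVP//B3LYP-D3(BJ)/def2-SVP raises the barrier, counted from the reactant at its lowest located minimum, by 1.5 kcal/mol.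

Solvent comes last, with two continuum solvents and two models of each. We begin with one model: going from the gas phase to a conductor-like polarizable continuum model of acetonitrile at B3LYP-D3(BJ)/def2-SVP, in electronic energy, moves the barrier, counted from the reactant at its lowest located minimum, by 0.0 kcal/mol, which counts as about the same. Its partner comes next: going from the gas phase to the SMD (solvation model based on density) continuum model of acetonitrile at B3LYP-D3(BJ)/def2-SVP, in electronic energy, moves the barrier, counted from the reactant at its lowest located minimum, by 0.4 kcal/mol, which counts as about the same. For the second solvent, going from the gas phase to a conductor-like polarizable continuum model of toluene at B3LYP-D3(BJ)/def2-SVP, in electronic energy, moves the barrier, counted from the reactant at its lowest located minimum, by 0.1 kcal/mol, which counts as about the same. We close the solvent column here: going from the gas phase to the SMD (solvation model based on density) continuum model of toluene at B3LYP-D3(BJ)/def2-SVP, in electronic energy, moves the barrier, counted from the reactant at its lowest located minimum, by 0.2 kcal/mol, which counts as about the same.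

Where does the step lead?

The step has a reaction energy in electronic energy between the minima at the two ends of the path at B3LYP-D3(BJ)/def2-SVP in the gas phase that comes to -35.2 kcal/mol.

The step also has a reaction energy in electronic energy between the minima at the two ends of the path at ωB97M-V/def2-TZVP//B3LYP-D3(BJ)/def2-SVP in the gas phase that comes to -37.2 kcal/mol.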